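A: At the reactant end stands `C[Si](C)(C)O[C@@H:2]1[CH2:5][O:9][C:7]1=O`, a four-membered ring made of C2, C5, O9 and C7. C2 carries a hydrogen and the trimethylsilyloxy group. C5 is the methylene carbon of the ring, O9 is the ring oxygen, and C7 is the carbonyl carbon, with its own oxygen outside the ring.

B: And at the product end?

A: Two molecules: the ketene `C[Si](C)(C)OC=C=O` and formaldehyde, `C=O`.

B: Which bonds does that involve?

A: All four bonds of the ring. C2-C5 breaks and O9-C7 breaks. C2-C7 rises to a double bond, and C5-O9 rises to a double bond. The trimethylsilyloxy group stays on C2 throughout, and the oxygen on C7 stays there too.

B: Then I have three questions. Where on the path does the transition state lie? Do C2-C5 and O9-C7 change together or one after the other? And how high is the barrier?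

A: Let us walk the path from the reactant end and find out. What follows is electronic energy at B3LYP-D3(BJ)/def2-SVP in the gas phase wherever nothing else is named, with each barrier counted from the minimum at the reactant end of the path. By bond order is meant the Wiberg bond order in the IAO basis.

B: What should we watch along the way?

A: The two ring bonds that break. One joins the carbon bearing the trimethylsilyloxy group to the methylene carbon, and the other joins the ring oxygen to the carbonyl carbon. Take a point on the climb. In the calculation, 25% into the stretch of the path in which the bonds change, the electronic energy at B3LYP-D3(BJ)/def2-SVP in the gas phase stands at 24.8 kcal/mol above the minimum at the reactant end of the path; C2-C5 is 1.81 Å long (bond order 0.79), O9-C7 is 1.39 Å long (0.95).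

B: Now move on to the transition state. Where does it stand?

A: On the computed path, the transition state lies at 76% of the stretch of the path in which the bonds change. Also, judged by how far the bond changes have come, the transition state is late.

B: What do the two breaking bonds look like at that place?

A: For the ring, 76% into the stretch of the path in which the bonds change, the electronic energy at B3LYP-D3(BJ)/def2-SVP in the gas phase stands at 53.8 kcal/mol above the minimum at the reactant end of the path; C2-C5 is 2.51 Å long (bond order 0.21), O9-C7 is 1.87 Å long (0.37).

B: Then the height. What does the calculation give for the barrier, and does a second level change the figure?

A: The path itself has a barrier in electronic energy above the minimum at the reactant end of the path at B3LYP-D3(BJ)/def2-SVP in the gas phase that comes to 53.7 kcal/mol, and beside it stands a barrier in electronic energy above the minimum at the reactant end of the path at ωB97M-V/def2-TZVP//B3LYP-D3(BJ)/def2-SVP in the gas phase that comes to 59.7 kcal/mol.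

B: That leaves the sequence of the two breaking bonds. Where along the path is each one halfway through its change, and is there a single stage or more than one?

A: On the computed path, C2-C5 is half changed at 55% of the stretch of the path in which the bonds change, and O9-C7 is half changed at 69% of that stretch. As for the overall shape, along the path the bonds change in one stage.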